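The reactant `C[CH:3]1[NH:1][C:4](=O)[C:7]1(C)N` is a four-membered lactam. Its ring runs from N1 to the carbonyl carbon C4, on to C7, then to C3 and back to N1. N1 carries a hydrogen, C4 carries the carbonyl oxygen, C7 carries a methyl group and an amino group, and C3 carries a methyl group and a hydrogen. The products are the enamine `C/[CH:3]=[C:7](\C)N` and isocyanic acid `O=[C:4]=[NH:1]`. To reach them the ring must be cut on two opposite sides: C7-C4 breaks and C3-N1 breaks. Of the two ring bonds that remain, C7-C3 rises to a double bond in the enamine and N1-C4 rises to a double bond next to the carbonyl group. The reacting atoms at the transition state form a ring of four atoms.

From the structures alone a forecaster expected the two breaking bonds to part at different moments. The forecaster reasoned that the lone pair of the amino group on C7 could push into the stretching C7-C4 bond. It reasoned that the electrons of this bond would settle on C4, where the neighbouring oxygen and nitrogen should accommodate them. Cutting C3-N1 was thought to leave positive charge on C3, which would have only a methyl group for support. The forecaster concluded that C7-C4 would go ahead of C3-N1, and that a single transition state would be crossed in two recognisable stages. For the barrier, the forecaster argued that the opening of the small ring and the amino group should make the climb cheaper, while the loss of two single bonds should keep it costly. The forecaster judged that the transition state should sit midway along the path.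

Two conventions are needed for following the path. For the energies, unless something else is named, an energy here is an electronic energy at B3LYP-D3(BJ)/def2-SVP in the gas phase, and a barrier is counted from the minimum at the reactant end of the path. For the bonds, by bond order is meant the Wiberg bond order in the IAO basis, by charge the IAO charge.

What to look at on the way up is the pair of ring bonds that are being cut, each with its length and its bond order. On the climb, 26% into the stretch of the path in which the bonds change, the electronic energy at B3LYP-D3(BJ)/def2-SVP in the gas phase stands at 38.1 kcal/mol above the minimum at the reactant end of the path; C7-C4 is 1.59 Å long (bond order 0.81), C3-N1 is 2.02 Å long (0.63). The next thing to ask is where each of the two bonds passes the middle of its own change. For the bond to nitrogen, C3-N1 reaches half of its change at 36% of the stretch of the path in which the bonds change. For the bond to the carbonyl carbon, C7-C4 reaches half of its change at 59% of that stretch. On the sequence: the blind forecast that C7-C4 would change before C3-N1 along the path does not hold: along the path C7-C4 lags behind C3-N1. The forecast that the path would run in two stages does not hold: along the path the bonds change in one stage.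

Where does the top of the path lie? In the calculation the transition state comes at 53% of the stretch of the path in which the bonds change. As to its position, the blind forecast that the transition state would be central holds: judged by how far the bond changes have come, the transition state is central. The height of this point is a barrier in electronic energy above the minimum at the reactant end of the path at B3LYP-D3(BJ)/def2-SVP in the gas phase that comes to 49.0 kcal/mol. A single-point energy on the same geometry yields a barrier in electronic energy above the minimum at the reactant end of the path at ωB97M-V/def2-TZVP//B3LYP-D3(BJ)/def2-SVP in the gas phase that comes to 52.6 kcal/mol. Concerning the height, the blind forecast of 38.0 kcal/mol for the barrier in electronic energy above the minimum at the reactant end of the path at B3LYP-D3(BJ)/def2-SVP in the gas phase came out 11.0 kcal/mol too low.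

Beyond the top, the same two distances show how the enamine and the isocyanic acid stand to each other near the product end. There, 96% into the stretch of the path in which the bonds change, the electronic energy at B3LYP-D3(BJ)/def2-SVP in the gas phase stands at 29.2 kcal/mol above the minimum at the reactant end of the path; C7-C4 is 2.29 Å long (bond order 0.10), C3-N1 is 2.52 Å long (0.01).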